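Look with me at which groups stand on the reacting atoms in this drawing: `Clc1cccc([CH:6]=[CH2:3])c1.FC(F)(F)[C:10](=[O:4])[O:9][OH:1]>>Clc1cccc([C@H:6]2[CH2:3][O:1]2)c1.FC(F)(F)[C:10]([OH:4])=[O:9]`. The step drawn here, read from left to right, is an epoxidation of an alkene by a peracid (the Prilezhaev reaction).

What is on the left? You have the alkene `[CH2:3]=[CH:6]c1cccc(Cl)c1`, and its double bond runs between C3 and C6. C3 is the methylene end, with two hydrogens. C6 carries one hydrogen and the benzene ring, and that ring bears a chlorine meta to C6. Beside the alkene stands the peracid `[O:4]=[C:10]([O:9][OH:1])C(F)(F)F`, with the chain C10, O9, O1, H1. C10 carries the trifluoromethyl group and a double bond to O4.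

And on the right? You find the epoxide `Clc1cccc([C@H]2CO2)c1`, whose oxygen and two carbons make up a three-membered ring, and the carboxylic acid `O=C(O)C(F)(F)F`.

Which bonds are new? C3-O1 forms, C6-O1 forms, and H1-O4 forms. Which are gone? O1-O9 breaks, and O1-H1 breaks. O1 passes from O9 to the two alkene carbons, while H1 passes from O1 to O4.

What becomes of the double bonds? C3-C6 drops to a single bond. O9-C10 rises to a double bond, and C10-O4 drops to a single bond.

What stands on C6 on the product side? You count one hydrogen, the benzene ring, C3 and O1, and the product is drawn with one defined configuration at C6.

The energies are electronic, in the gas phase; only the level of the energy changes: the geometries are those of B3LYP-D3(BJ)/def2-SVP; each reaction energy is taken between the separate, relaxed molecules of the two sides. This step's reaction energy reads -49.6 kcal/mol at B3LYP-D3(BJ)/def2-SVP and -46.9 kcal/mol at B3LYP-D3(BJ)/def2-TZVP, a shift of +2.7 kcal/mol. Within the class, over 503 counted steps, shifts run from +2.3 kcal/mol to +3.4 kcal/mol in eight cases of ten, with a median of +2.8 kcal/mol; among those counted, this step lies inside that span. For a further step in this class, the class's rule gives its reaction energy at B3LYP-D3(BJ)/def2-TZVP as the one at B3LYP-D3(BJ)/def2-SVP plus 2.8 kcal/mol, usually to within 0.6 kcal/mol (how far the span above reaches from its median); such a margin covers the move from one level to the other and says nothing of the error left at the second. For this step the rule yields -49.6 kcal/mol plus 2.8 kcal/mol, that is -46.8 kcal/mol; the calculation at B3LYP-D3(BJ)/def2-TZVP has -46.9 kcal/mol; the difference, 0.1 kcal/mol, is inside the margin.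

How often such an estimate holds was counted on some computed cases of the class; for further cases it may hold less often.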